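A: Here is the step: `[Pd+:6](<-[P:4](C(C)C)(C(C)C)C(C)C)([c:1]1c(c(-c2ccc(cc2)CC)sn1)COc1ccc(c(c1C)C)CCC(=O)O)<-[OH:2][B-:3](O)(O)[c:5]1cccs1>>[Pd:6]([c:5]1cccs1)(<-[P:4](C(C)C)(C(C)C)C(C)C)(<-[OH:2][B:3](O)O)[c:1]1c(c(sn1)-c1ccc(CC)cc1)COc1c(c(c(CCC(=O)O)cc1)C)C`

B: Start at the acid end of the drawing. A propanoic acid chain sits on a benzene ring that also carries two methyl groups next to each other. The oxygen on that ring leads through a methylene group to a five-membered isothiazole ring. That ring also bears an ethylphenyl group, and its carbon C1 is bonded to Pd6. Pd6 carries triisopropylphosphine through P4.

A: What sits on boron, and what reaches the fourth site on the metal?

B: B3 carries O2, which gives both electrons to Pd6, along with two further hydroxyl groups and a thiophene ring attached through C5. At the start C5 is bound to B3 and already reaches the fourth site on Pd6. As drawn, the step is a transmetalation from a bound boronate.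

A: Which bonds change?

B: Pd6-C5 forms and C5-B3 breaks. OrbMol v2 (a neural network potential) provided both geometries and energies.

A: The forecaster, shown only the drawing, reasoned that B3, already four-coordinate and anionic, held C5 by an electron-rich bond polarised toward carbon. The ipso carbon of the thiophene looked nucleophilic and already leaned on the open site of Pd6 opposite the phosphine, and most of the usual cost of freeing a site and bringing the aryl group close seemed paid in the starting minimum. What remained, the forecaster judged, was a four-membered shift, with C5 sliding from B3 to Pd6 while O2 stayed on the metal. Ring strain and the stiff Pd6-O2-B3 angle still promised a real but modest barrier. Neutralising separated charge in the gas phase, returning boron to its planar form with oxygen donation and making a strong palladium-carbon bond all pointed clearly downhill, although the oxygen donor seemed set to weaken opposite C1. An exothermic step suggested an early saddle point, with the breaking bond stretched only moderately and the forming bond already fairly short.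

B: Only this step of the coupling was computed, starting from the bound boronate. After the step the thiophene ring sits on Pd6, and B3 holds three oxygen atoms, with O2 still on the metal.

A: What do the two changing bonds read?

B: Pd6-C5 measures 2.16 Å at the transition state, against 2.34 Å before the step and 2.04 Å after the step. C5-B3 is 1.66 Å before the step and 1.91 Å in the transition state. Before the step the angle Pd6-C5-B3 is 88°, at the transition state 79°. At the saddle point the four atoms on Pd6 pair off, C5 across from P4 and O2 across from C1. Pd6-O2 moves from 2.13 Å before the step to 2.15 Å at the saddle point. Pd6-C1 stays at 1.96 Å throughout. Pd6-P4 is 2.31 Å before the step, 2.33 Å in the transition structure and 2.41 Å after the step. The potential stands in for ωB97M-V/def2-TZVPD.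

A: For the forming bond at the transition state the forecast was 2.20 Å, 0.04 Å too long. On the breaking bond at the saddle point the forecaster named 1.90 Å, which is 0.01 Å too short.

A: What does the climb cost?

B: Barriers count from the starting minimum, as gas-phase electronic energy, where nothing else is named.

A: The step takes a climb of 6.0 kcal/mol in electronic energy to the saddle point, and the thermal count gives a free energy barrier of 6.3 kcal/mol at 298 K (low modes after Grimme).

B: The barrier comes from a single starting conformer.

A: The guess for the barrier in electronic energy, 9.0 kcal/mol, was 3.0 kcal/mol too high.

B: Counted from the start, the final form is 10.0 kcal/mol lower in electronic energy. In free energy at 298 K, the end minus the start is -10.2 kcal/mol. The reverse direction faces a barrier of 16.0 kcal/mol in electronic energy for the way back.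

A: On the end minus the start in electronic energy the forecaster named -17.0 kcal/mol, which is 7.0 kcal/mol too low.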